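I start at the reactant end, where the ring is whole. The step as drawn is `O=[N+]([O-])c1ccc([C@@H:2]2[CH2:7][CH:5]=[N:8]2)cc1>>O=[N+]([O-])c1ccc(/[CH:2]=[N:8]\[CH:5]=[CH2:7])cc1`.

Left side first. I count the ring atoms: C2, C7, C5, N8. That makes a four-membered ring. C2 carries one hydrogen and an aryl group, a benzene ring with a nitro group opposite the point of attachment. C2 is also the stereocentre of the molecule. C7 is a methylene group, bonded to C2 and to C5. C5 carries one hydrogen and is doubly bonded to N8. N8 closes the ring with its single bond to C2. Good, that reading stands.

Right side next. I see the same atoms in an open chain. The aryl group stands on C2, C2 is doubly bonded to N8, N8 is singly bonded to C5, and C5 is doubly bonded to C7, a methylene end. The ring is gone, and the stereocentre with it. The aryl group and its nitro group are the same on both sides.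

Now I write down the changes, one by one. C7-C2 breaks. C7-C5 rises to a double bond. N8-C2 rises to a double bond. C5-N8 drops to a single bond. That gives me four bonds to watch.

The step drawn here, read from left to right, is a four-electron ring opening of a 1-azetine.

What I want now is the path itself, so I fix my terms. Barriers are counted from the minimum at the reactant end of the path; unless something else is named they are given in electronic energy, in the gas phase, at B3LYP-D3(BJ)/def2-SVP. The charges are IAO charges and the bond orders are of Wiberg's kind, in the IAO basis.

My gauge is C7-C2, the one bond that breaks. At 25% of the stretch of the path in which the bonds change the electronic energy at B3LYP-D3(BJ)/def2-SVP in the gas phase is 27.0 kcal/mol above the minimum at the reactant end of the path, with C7-C2 at 1.98 Å (bond order 0.77).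

How high is the top of the climb? The calculation gives a barrier in electronic energy above the minimum at the reactant end of the path at B3LYP-D3(BJ)/def2-SVP in the gas phase that comes to 34.1 kcal/mol. Right beside it stands a barrier in electronic energy above the minimum at the reactant end of the path at ωB97M-V/def2-TZVP//B3LYP-D3(BJ)/def2-SVP in the gas phase that comes to 39.0 kcal/mol.

Where does the transition state lie? The transition state lies at 45% of the stretch of the path in which the bonds change. Judged by how far the bond changes have come, the transition state is central.

How many stages does the path have? The path has a single stage.

Where on the stretch is C7-C2 midway through its change? C7-C2 reaches half of its change at 46% of the stretch of the path in which the bonds change.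

I look at C7-C2 once more. At 49% of the stretch of the path in which the bonds change the electronic energy at B3LYP-D3(BJ)/def2-SVP in the gas phase is 33.6 kcal/mol above the minimum at the reactant end of the path, with C7-C2 at 2.21 Å (bond order 0.46). At 49% of that stretch the path is not yet at its end: the energy there lies 39.7 kcal/mol above the minimum at the product end of the path. For the step I note a reaction energy of -6.1 kcal/mol in electronic energy between the minima at the two ends of the path at B3LYP-D3(BJ)/def2-SVP in the gas phase.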